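`C=[C:7](N)[c:3]1[nH]cc[n:4]1`

The bond to be made, C7-N4, and the bond to be broken, C3-C7, belong to the step `C=[C:7](N)[c:3]1[nH]cc[n:4]1>>C=[C:7](N)[n:4]1cc[nH+][c-:3]1`. The steps of one class all share one pattern of changing bonds between the same elements; in this step a carbon-nitrogen bond forms and a carbon-carbon bond breaks; the members are steps that start from one molecule, taken from two public data sets and computed anew. Of a structure only the changing bonds, and which of them have an atom in common, decide on membership; 10 non-hydrogen atoms is the largest member's size. The reactant is an imidazole with one substituent on its five-membered ring, and it carries no formal charge. The ring is made up of C3, N4, two carbons that each bear one hydrogen, and a further nitrogen that bears one hydrogen. C3 stands between the two ring nitrogens and has no hydrogen, and its bond outside the ring goes to C7. N4 is bonded to C3 and to one of the ring carbons, and it bears neither hydrogen nor substituent. C7 is an alkene carbon: it holds a terminal methylene group through a double bond and an amino group through a single bond. C3 and N4 are neighbours in the ring and C7 is the atom common to both changing bonds, so the substituent passes from one ring atom to the next. New in the product is the C7-N4 bond, through which N4 bears the substituent. C3 is left bonded to the two ring nitrogens alone and carries a formal negative charge, and the ring nitrogen with its hydrogen carries a formal positive charge. Both barriers are electronic energies in the gas phase, counted from the minimum at the reactant end of the path, on geometries from B3LYP-D3(BJ)/def2-SVP. 81.5 kcal/mol at M06-2X/def2-TZVP, 81.7 kcal/mol at ωB97M-V/def2-TZVP: this step's barrier moves by +0.2 kcal/mol between the two. Over 297 steps of the class, computed alike, that change has a median of -0.6 kcal/mol; its middle eight tenths run from -1.4 kcal/mol to +2.3 kcal/mol: this step lies inside that span. A median move of -0.6 kcal/mol is less than the scatter around it: the allowance counts for more than the median; for a next step of this class computed alike, add the class's median to its barrier at M06-2X/def2-TZVP and allow 2.9 kcal/mol either way for the barrier at ωB97M-V/def2-TZVP: the sum lay that near in eight of ten or more of the steps counted. This step's own two misses: 0.2 kcal/mol with nothing added, 0.8 kcal/mol with the median added (80.9 kcal/mol against 81.7 kcal/mol); the second is within the allowance; for this one step adding the median widens the miss. This step is itself among the 297 steps counted.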